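`Br/[CH:4]=[CH:7]/[CH:5]=[CH2:2].O=C[CH:1]=[CH2:3]`

Student: How high is the barrier when this bromodiene meets the unsaturated aldehyde, and what does the saddle point look like?

Tutor: Let me start with what a forecaster thought on seeing only the structures. The forecaster pictured a cycloaddition in which both ends of the four-carbon unit join the alkene of the aldehyde at once. It reasoned that the aldehyde group would draw electron density mostly from C3. The forecaster argued that bromine would feed its lone pair into the diene and would enrich the remote end C2 over C4. The forecaster judged that the pairing asked about would not bring the best donor end and the best acceptor end together. The forecaster expected the barrier to lie somewhat above that of a plain diene with the same aldehyde, and it thought that the exo arrangement would add a bit on top.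

On geometry, the forecaster reasoned that the pull of C3 would shorten C4-C3, while it thought that bromine on C4 would resist bonding there. It expected the two effects to cancel, so that both new bonds should come out almost equal in length, and it guessed that C2-C1 would be the marginally shorter one. The forecaster concluded that the transition state would be central.

Now the structures themselves, and some names. In what comes next, partner A is `[CH2:2]=[CH:5]/[CH:7]=[CH:4]/Br`, which bears C2, C4, C5 and C7, and partner B is `[CH2:3]=[CH:1]C=O`, which bears C1 and C3. The whole change is `Br/[CH:4]=[CH:7]/[CH:5]=[CH2:2].O=C[CH:1]=[CH2:3]>>O=C[C@H:1]1[CH2:2][CH:5]=[CH:7][C@H:4](Br)[CH2:3]1`. As drawn, C2-C1 forms and C4-C3 forms, so a ring closes in the product `O=C[C@H:1]1[CH2:2][CH:5]=[CH:7][C@H:4](Br)[CH2:3]1`. C5-C7 rises to a double bond. C2-C5 drops to a single bond, C7-C4 drops to a single bond, and C1-C3 drops to a single bond. At the saddle point the reacting atoms form a ring of six atoms, in the exo shape, with the aldehyde's carbonyl group s-cis to the reacting C1-C3 double bond.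

Take the geometry bond by bond. The optimised saddle point has C2-C1 at 2.46 Å at the transition state. For this distance, the forecast of 2.22 Å for C2-C1 was 0.24 Å too short. The other new bond carries the bromine-bearing carbon, and the calculation places C4-C3 at 2.10 Å. The forecast of 2.26 Å for C4-C3 was 0.16 Å too long.

The vibration that carries the system over the top is a single imaginary frequency of 455i cm-1, and of the stretching of the two forming bonds in the imaginary mode, C4-C3 makes up 64%.

You asked about the height. A word on conventions: barriers are counted from the separated molecules; unless something else is named they are given in electronic energy, in the gas phase, at ωB97M-V/def2-TZVP//B3LYP-D3(BJ)/def2-SVP. A decomposition is available for the geometry level, where the 18.4 kcal/mol of electronic energy to distort partner A, the 9.8 kcal/mol of electronic energy to distort partner B and the electronic interaction energy of -16.9 kcal/mol between them add up to the barrier of 11.3 kcal/mol in electronic energy above the separated molecules at B3LYP-D3(BJ)/def2-SVP in the gas phase. With the energy refined, the climb comes out as an 18.0 kcal/mol barrier in electronic energy above the separated molecules at ωB97M-V/def2-TZVP//B3LYP-D3(BJ)/def2-SVP in the gas phase. Set against that number, the blind forecast of 21.0 kcal/mol for the barrier in electronic energy above the separated molecules at ωB97M-V/def2-TZVP//B3LYP-D3(BJ)/def2-SVP in the gas phase was 3.0 kcal/mol too high. Beyond the saddle point the ring product lies at a reaction energy of -48.2 kcal/mol in electronic energy between the separate, relaxed molecules of the two sides at ωB97M-V/def2-TZVP//B3LYP-D3(BJ)/def2-SVP in the gas phase.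

What remains is how far along the bonds stand at the top. Another convention is needed here: the charges are IAO charges and the bond orders are of Wiberg's kind, in the IAO basis, at B3LYP-D3(BJ)/def2-SVP. By that measure, C2-C1 has covered 27% of the way to its product bond order at the transition state, and C4-C3 has covered 43% of the way to its product bond order. In the computed bond orders, on average the two forming bonds stand at 35% of their change in bond order. As to where the saddle point sits on the path, the blind forecast that the transition state would be central does not hold: the saddle point is early.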